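`C/[CH:1]=[CH:5]/[CH:6]=[CH:2]/Cl.N#C[CH:9]=[CH2:8]`

Look at the ring of atoms in which the bonds change, and walk round it with me: C1, C5, C6, C2, C9, C8, and back to C1. That makes a ring of six reacting atoms, and the transition state has the exo shape. Four of these atoms come from the diene `C/[CH:1]=[CH:5]/[CH:6]=[CH:2]/Cl`, which carries a methyl group on C1 and a chlorine on C2. The other two come from `[CH2:8]=[CH:9]C#N`, where C9 bears the cyano group and C8 is the methylene end. What has to happen? C1-C8 forms and C2-C9 forms. C1-C5, C6-C2 and C8-C9 each drop to a single bond, while C5-C6 rises to a double bond. The whole change is `C/[CH:1]=[CH:5]/[CH:6]=[CH:2]/Cl.N#C[CH:9]=[CH2:8]>>C[C@@H:1]1[CH:5]=[CH:6][C@H:2](Cl)[C@@H:9](C#N)[CH2:8]1`, and the product is a cyclohexene.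

Now you ask me for the barrier. How high is it, and from where do we count? Before any number, fix the convention: barriers are counted from the separated molecules; unless something else is named they are given in electronic energy, in the gas phase, at ωB97M-V/def2-TZVP//B3LYP-D3(BJ)/def2-SVP. For this saddle point the calculation finds a barrier in electronic energy above the separated molecules at ωB97M-V/def2-TZVP//B3LYP-D3(BJ)/def2-SVP in the gas phase that comes to 19.2 kcal/mol.

Is that the one place to stand, or is there a second starting point? Take the second one, and you get a barrier in electronic energy above the complex of the two partners at ωB97M-V/def2-TZVP//B3LYP-D3(BJ)/def2-SVP in the gas phase that comes to 21.3 kcal/mol. How far apart do the two zeros lie at the level that gave the geometries? There, counted from the complex of the two partners the barrier in electronic energy at B3LYP-D3(BJ)/def2-SVP in the gas phase is 3.6 kcal/mol higher than counted from the separated molecules. Keep basis-set superposition in mind: with a double-zeta basis, partners that sit close use each other's basis functions, so the complex and the saddle point both come out a few kcal/mol too low relative to the separated molecules.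

Next, leave the atoms where they are and change only the level of theory. What does each one give for the same saddle point? Side by side: keeping the structures of the saddle point and of the minima on both sides as B3LYP-D3(BJ)/def2-SVP gave them, the barrier in electronic energy above the separated molecules in the gas phase is 12.7 kcal/mol at B3LYP-D3(BJ)/def2-SVP, 13.2 kcal/mol at PBE0-D3(BJ)/def2-TZVP, 18.3 kcal/mol at ωB97X-D/6-311+G(d,p), 17.0 kcal/mol at ωB97X-D/def2-SVP and 19.2 kcal/mol at ωB97M-V/def2-TZVP. You can also take each one against the geometry's own level. To begin, in electronic energy in the gas phase, the change from B3LYP-D3(BJ)/def2-SVP to PBE0-D3(BJ)/def2-TZVP//B3LYP-D3(BJ)/def2-SVP moves the barrier, counted from the separated molecules, by 0.5 kcal/mol, which counts as about the same. With another functional in the same basis, in electronic energy in the gas phase, the change from B3LYP-D3(BJ)/def2-SVP to ωB97X-D/def2-SVP//B3LYP-D3(BJ)/def2-SVP raises the barrier, counted from the separated molecules, by 4.3 kcal/mol. And finally, in electronic energy in the gas phase, the change from B3LYP-D3(BJ)/def2-SVP to ωB97X-D/6-311+G(d,p)//B3LYP-D3(BJ)/def2-SVP raises the barrier, counted from the separated molecules, by 5.7 kcal/mol.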